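`COC(=O)[C:7]1=[C:3](c2ccc(Cl)cc2)[N:8](C)[C:4](=[O:10])[C:5]1=[O:6]>>COC(=O)[C:7](/[C:3](c1ccc(Cl)cc1)=[N:8]/C)=[C:5]=[O:6].[C-:4]#[O+:10]`

`COC(=O)[C:7]1=[C:3](C(F)(F)F)[N:8](C)[C:4](=[O:10])[C:5]1=O>>COC(=O)[C:7](/[C:3](C(F)(F)F)=[N:8]/C)=[C:5]=O.[C-:4]#[O+:10]`

The two reactions drawn here belong to one class: read from left to right, each is a loss of carbon monoxide from a pyrrole-2,3-dione to an imidoylketene.

The single change between the two structures is the group on C3: a 4-chlorophenyl ring in the 4-chlorophenyl member, a trifluoromethyl group in the trifluoromethyl member. Everything else is drawn alike. Each reactant holds a five-membered ring of C3, N8, C4, C5 and C7, with four carbons and one nitrogen. N8 carries a methyl group, C7 a methyl ester, C4 the carbonyl oxygen O10 and C5 another carbonyl oxygen, and a double bond joins C7 to C3. Two ring bonds break in both reactions, N8-C4 and C4-C5, and no bond forms between atoms that were apart in the reactant. These two breaks free C4 and O10 from the ring. C4-O10 rises to a triple bond. N8-C3 rises to a double bond. C7-C3 drops to a single bond. C5-C7 rises to a double bond. The changed group stays bonded to C3, an atom of both N8-C3 and C7-C3, and C3 stands next to N8, an atom of the breaking bond N8-C4. The products are carbon monoxide, made of C4 and O10, and an open-chain imidoylketene: C7 bears the methyl ester, the ketene unit runs from C7 through C5 to its oxygen, and C3 is the imine carbon, carrying the changed group and double-bonded to N8 with its methyl group.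

Both members' barriers are counted from the reactant at its lowest located minimum; which barrier is the lower is said only for gaps over 1.0 kcal/mol; the barriers are given at B3LYP-D3(BJ)/def2-SVP, in the gas phase, all of them; the geometries come from B3LYP-D3(BJ)/def2-SVP for both kinds of energy, the harmonic frequencies from the same level; a zero-point-corrected energy holds the electronic energy and the zero-point energy of the harmonic vibrations. In electronic energy the barrier is 45.8 kcal/mol for the 4-chlorophenyl member and 43.3 kcal/mol for the trifluoromethyl member: the trifluoromethyl member has the lower barrier, by 2.5 kcal/mol. For the 4-chlorophenyl member the barrier in the zero-point-corrected energy is 42.5 kcal/mol, for the trifluoromethyl member it is 40.1 kcal/mol: the trifluoromethyl member has the lower barrier, by 2.4 kcal/mol. With the change of the kind of energy the 4-chlorophenyl member's barrier moves by -3.3 kcal/mol and the trifluoromethyl member's by -3.2 kcal/mol; with its sign, as the trifluoromethyl member's barrier less the 4-chlorophenyl member's, the gap reads -2.5 kcal/mol and then -2.4 kcal/mol: a move of 0.1 kcal/mol. For the 218 pairs counted in this class, which 155 reactions make up, the median size of a barrier's move is 3.4 kcal/mol, that of a gap's move 0.1 kcal/mol; 0.2 kcal/mol or less is the move of eight gaps in ten; where the gap is called in electronic energy, in 152 pairs, the order holds in the zero-point-corrected energy in 151, turns in none and is too close to call in 1; this pair is among those counted. Turning to a further pair of the class, the gap in the zero-point-corrected energy is usually found within 0.2 kcal/mol of the gap in electronic energy; against a gap's 0.1 kcal/mol, a barrier's own median move is 3.4 kcal/mol: twice as much or more; these numbers leave aside how near the harmonic treatment comes to the truth. Here the gap moves by 0.1 kcal/mol, which is within the allowance of 0.2 kcal/mol; the pair's order holds: the trifluoromethyl member has the lower barrier in electronic energy and in the zero-point-corrected energy.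

How often such an estimate holds was counted on some computed cases of the class; for further cases it may hold less often.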